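Two bonds define the reaction `C/[N:1]=[C:8](C)/[CH:7]=[C:9](/C)[O:5][C:3](=O)C1CC1>>C[N:1](/[C:8](C)=[CH:7]\[C:9](C)=[O:5])[C:3](=O)C1CC1`: N1-C3 has to form and O5-C3 has to break. As drawn, from left to right, this step is a 1,5-shift of an acyl group from oxygen to nitrogen. The reacting atoms make up an open chain that runs N1, C8, C7, C9, O5, and the acyl carbon C3 is attached at its oxygen end. In the reactant, N1 is an imine nitrogen: it bears a methyl group and is doubly bonded to C8. C8 carries a methyl group of its own and is joined by a single bond to C7, which bears one hydrogen. C7 is doubly bonded to C9, and C9 holds a third methyl group and O5. O5 has single bonds to C9 and C3, which makes it the oxygen of an enol ester. C3 is the carbonyl carbon of that ester group, with a doubly bonded oxygen and a cyclopropyl substituent, a ring of three carbons. The carbonyl oxygen and the ring stand outside the list of changing bonds, and the acyl group moves as one unit. Reactant and product are isomers. Four further bonds change order in the same step: N1-C8 drops to a single bond, C8-C7 rises to a double bond, C7-C9 drops to a single bond, and C9-O5 rises to a double bond. In the product, N1 is an amide nitrogen bearing the methyl group, C8 and the acyl carbon C3, and C9 is the carbonyl carbon of a methyl ketone. The geometries come from B3LYP-D3(BJ)/def2-SVP; the barriers, electronic energies in the gas phase, count from the reactant at its lowest located minimum. At B3LYP-D3(BJ)/def2-SVP this step's barrier is 5.8 kcal/mol, at B3LYP-D3(BJ)/def2-TZVP 6.9 kcal/mol: a move by +1.1 kcal/mol. That move has a median of +1.7 kcal/mol in its class (64 steps computed alike) and runs from +0.7 kcal/mol to +2.5 kcal/mol in eight of ten: this step lies inside that span. What to allow for on a next step of this class computed alike: 1.0 kcal/mol around the barrier at B3LYP-D3(BJ)/def2-SVP with the class's median added, as in eight of ten or more of these steps. Held against this step: the sum, 7.5 kcal/mol, lies 0.6 kcal/mol from the barrier at B3LYP-D3(BJ)/def2-TZVP, 6.9 kcal/mol: inside the allowance.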